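`O=C1CC[N+:4](=[CH2:5])[N-:8]1.C/[N:7]=[CH:9]/CCC#N`

C5-N7 and N8-C9 have to form in `O=C1CC[N+:4](=[CH2:5])[N-:8]1.C/[N:7]=[CH:9]/CCC#N>>C[N:7]1[CH2:5][N:4]2CCC(=O)[N:8]2[C@@H:9]1CCC#N`. In the same step, C5-N4 drops to a single bond and N7-C9 drops to a single bond. As drawn, from left to right, this step is a 1,3-dipolar cycloaddition of an azomethine imine to an imine. Partner A is `[CH2:5]=[N+:4]1CCC(=O)[N-:8]1`, which bears N4, C5 and N8, and partner B is `C/[N:7]=[CH:9]/CCC#N`, which bears N7 and C9.

Now the neighbours of the reacting atoms. Partner A carries a five-membered ring with a carbonyl group in it. N4 bears the formal plus charge and the methylene end C5; N8 bears the formal minus charge and is bonded to the carbonyl carbon. In partner B, N7 carries a methyl group, and C9 carries one hydrogen and a chain of two methylene groups ending in the cyano group. So C5 has to meet N7, and N8 has to meet C9. The product, `CN1CN2CCC(=O)N2[C@@H]1CCC#N`, has two fused five-membered rings.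

Open points: how long are the two new bonds at the saddle point, and how far has each come? How much double bond is left in C5-N4 and N7-C9? Which partner gives electrons? How high is the climb, what does bending each partner cost, and where does the step end?

The optimised saddle point, with a single imaginary frequency of 423i cm-1, has 1.98 Å for C5-N7 and 2.10 Å for N8-C9 at the transition state. For the bonding picture, bond orders are Wiberg bond orders in the IAO basis and charges are IAO charges. The forming pair carries a C5-N7 bond order of 0.46 at the transition state and an N8-C9 bond order of 0.38. The two drawn double bonds show a C5-N4 bond order of 1.36 and an N7-C9 bond order of 1.46. C5-N7 has made 46% of its change in bond order, and N8-C9 has made 40% of its change in bond order. The two forming bonds have made 43% of their change in bond order on average, with a synchronicity of 0.93 at the transition state.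

Where between reactant and product does this point lie? This is a central transition state, and the path has a single stage.

Which way do electrons go? Start with the frontier orbitals: the gap from the HOMO of partner A to the LUMO of partner B at B3LYP-D3(BJ)/def2-SVP, 5.9 eV, is larger than the gap from the HOMO of partner B to the LUMO of partner A at B3LYP-D3(BJ)/def2-SVP, 5.5 eV. Then the atoms of partner A that meet partner B. The methylene end starts as C5 with a charge of -0.22 e at the reactant end of the path and arrives as C5 with a charge of -0.09 e at the transition state. The other end starts as N8 with a charge of -0.35 e at the reactant end of the path and arrives as N8 with a charge of -0.30 e at the transition state.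

Now the energies. What follows is electronic energy at B3LYP-D3(BJ)/def2-SVP in the gas phase, with each barrier counted from the separated molecules, wherever nothing else is named. The path computed for this step runs through the exo saddle point. How high is the climb? In the calculation, level after level on the same structures (the saddle point and the minima on both sides, from B3LYP-D3(BJ)/def2-SVP), the barrier in electronic energy above the separated molecules in the gas phase reads 9.1 kcal/mol at B3LYP-D3(BJ)/def2-SVP, 10.8 kcal/mol at M06-2X/6-311+G(d,p), 9.2 kcal/mol at M06-2X/6-31G(d) and 12.1 kcal/mol at ωB97M-V/def2-TZVP. Does a continuum medium move that figure? On the computed numbers, going from the gas phase to the SMD (solvation model based on density) continuum model of acetonitrile at B3LYP-D3(BJ)/def2-SVP, in electronic energy, raises the barrier, counted from the separated molecules, by 4.6 kcal/mol.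

What does bending each partner into shape cost? The electronic distortion energy of partner B at B3LYP-D3(BJ)/def2-SVP in the gas phase, 13.3 kcal/mol, is smaller than that of partner A, 17.8 kcal/mol. Against those costs comes an electronic interaction energy of -22.1 kcal/mol between the two distorted partners at the transition state at B3LYP-D3(BJ)/def2-SVP in the gas phase.

Where does the step end? It ends at a reaction energy of -34.0 kcal/mol between the separate, relaxed molecules of the two sides, in electronic energy at B3LYP-D3(BJ)/def2-SVP in the gas phase.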